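What the forecaster could see was the pair of drawn structures, the list of bonds that change, and the method to be used; no energy, no distance and no optimised geometry was available to it. The reactant `NC(C1[O:5][CH:3]1[CH3:1])[CH:2]=[O:7]` carries a methyl group, C1 with H1, on the epoxide carbon C3. The epoxide oxygen is O5, and the aldehyde group C2 with O7 is attached through the carbon that bears the amino group. In the product `NC1C([CH:3]=[CH2:1])[O:5][CH:2]1[OH:7]` the three-membered ring is gone. C2-O5 forms and closes a four-membered ring, C3-O5 breaks, C1-H1 breaks, and O7-H1 forms. As drawn, C2-O7 drops to a single bond and C3-C1 rises to a double bond.

The forecaster reasoned that all of this would happen in a single event, with the epoxide carbon-oxygen bond doing the work that a pi bond does in an ene-type hydrogen shift. It expected the removal of a hydrogen from an unactivated methyl group, coupled to this reorganisation, to be costly, and it therefore expected a high barrier. For the new ring bond the forecaster thought that O5 would meet a carbonyl carbon only partly pyramidalised, so that this contact should still be long at the saddle point. The hydrogen transfer was expected to be the most demanding part and should, in the forecaster's view, stand about midway. Because one small ring would be exchanged for another and a carbonyl for a hemiacetal plus an alkene, the forecaster judged that the step should be close to thermoneutral and the transition state central.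

The geometry comes first. In the optimised saddle point the reacting atoms form a ring of six atoms, and the ring-closing contact shows a C2-O5 distance of 1.97 Å at the transition state. On this distance, the forecast of 2.00 Å for C2-O5 is 0.03 Å longer than the calculated value and counts as a hit. For reference, the finished bond has a C2-O5 distance of 1.44 Å at the product end of the path. The hydrogen in flight is characterised by an O7-H1 distance of 1.32 Å at the transition state and a C1-H1 distance of 1.32 Å. The forecast of 1.35 Å for O7-H1 is 0.03 Å longer than the calculated value and counts as a hit. The epoxide bond being given up shows a C3-O5 distance of 2.03 Å, against a C3-O5 distance of 1.43 Å at the reactant end of the path. The saddle point has a single imaginary frequency of 1362i cm-1; in that mode, O7-H1 makes up 51% of the stretching of the four forming and breaking bonds in the imaginary mode, and C1-H1 makes up 48% of the stretching of the four forming and breaking bonds in the imaginary mode.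

The height of the saddle point is the next question, and a convention is needed for it: unless something else is named, an energy here is an electronic energy at ωB97M-V/def2-TZVP on geometries from B3LYP-D3(BJ)/def2-SVP in the gas phase, and a barrier is counted from the minimum at the reactant end of the path. The calculation finds a barrier in electronic energy above the minimum at the reactant end of the path at ωB97M-V/def2-TZVP//B3LYP-D3(BJ)/def2-SVP in the gas phase that comes to 59.4 kcal/mol. Regarding that quantity, the blind forecast of 45.0 kcal/mol for the barrier in electronic energy above the minimum at the reactant end of the path at ωB97M-V/def2-TZVP//B3LYP-D3(BJ)/def2-SVP in the gas phase lies 14.4 kcal/mol under the calculated value. The two minima are separated by a -0.5 kcal/mol reaction energy in electronic energy between the minima at the two ends of the path at ωB97M-V/def2-TZVP//B3LYP-D3(BJ)/def2-SVP in the gas phase.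

What remains is how far the bonds have come at the saddle point. A definition precedes the values: by bond order is meant the Wiberg bond order in the IAO basis, by charge the IAO charge, at B3LYP-D3(BJ)/def2-SVP. For the two bonds being made, C2-O5 stands at 40% of its change in bond order at the transition state, and O7-H1 stands at 40% of its change in bond order. For the two being given up, C1-H1 stands at 49% of its change in bond order, and C3-O5 stands at 61% of its change in bond order. Over the set, the four forming and breaking bonds have made 48% of their change in bond order on average, and the analysis assigns a synchronicity of 0.89 at the transition state. As to where the saddle point lies on the path, the blind forecast that the transition state would be central holds: the saddle point is central.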